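Question: for the addition of `[H]/[N:4]=[CH:1]/C` to `[CH3:2][C:7](=O)OO`, giving `CC(C)NC(=O)OO`, how high is the barrier, how long are the changing carbon-carbon bonds at the saddle point, and what does the transition state look like?

The forecaster thought at once of the small ring that the reacting atoms would have to make. The drawn structures fix the changes. C1-C2 forms and N4-C7 forms, C2-C7 breaks, and C1-N4 drops to a single bond. The reacting atoms C1, C2, C7 and N4 form a ring of four atoms at the transition state.

The forecaster reasoned that such a ring would give poor orbital overlap. It reasoned further that a strong carbon-carbon bond with nothing to weaken it would have to be given up, so the barrier should be very high. Some relief was expected from the lone pair on nitrogen, which could reach for the carbonyl carbon. The forecaster thought that positive character on the imine carbon would then make it a reasonable place for a methyl group to land. The peroxy oxygen was expected to blunt the carbonyl carbon as a target, and the methyl group on the imine carbon should offer little help with positive charge. The forecaster pictured the migrating methyl carbon held between its two carbon neighbours at long distances. The bond to its old neighbour should be strongly stretched, and the bond to its new neighbour should remain long. The forecaster judged that a nitrogen-carbon bond mostly made and a methyl group about equally shared would make a central transition state.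

The saddle point and the energies are the RGD1 data set's: electronic energies at B3LYP-D3/TZVP in the gas phase, each side as the set optimised it, each molecule on its own. The set assigned the saddle point to this reaction with a trained classifier and reports no path followed from it at a DFT level. Bond orders (Wiberg, IAO basis) and IAO charges are ours, at B3LYP-D3(BJ)/def2-SVP on the set's geometries.

The geometry of the four-membered ring comes before the energies. For the new carbon-carbon contact the optimised saddle point shows a C1-C2 distance of 2.25 Å at the transition state. On this length: the forecast of 2.25 Å for C1-C2 came out exactly right, which counts as a hit. The bond that the methyl carbon gives up appears with a C2-C7 distance of 1.91 Å. The forecast of 2.10 Å for C2-C7 came out 0.19 Å too long. The third side of the ring, between nitrogen and the carbonyl carbon, has an N4-C7 distance of 1.52 Å.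

The bond orders describe the same picture in another measure. The ring holds an N4-C7 bond order of 0.80, alongside a C2-C7 bond order of 0.54 and a C1-C2 bond order of 0.29. By both length and bond order, the migrating methyl group is shared less equally than forecast, held more by C7 than by C1. The imine bond is found with a C1-N4 bond order of 1.29. As shares of each bond's whole change: N4-C7 has made 67% of its change in bond order, and C2-C7 has made 47% of its change in bond order. For the new carbon-carbon bond, C1-C2 has made 28% of its change in bond order. Comparing the two forming bonds, N4-C7 is further along than C1-C2 at the transition state. Over all of them, the three forming and breaking bonds have made 47% of their change in bond order on average at the transition state. As to the look of the saddle point, the blind forecast that the transition state would be central holds: the transition state is central.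

The energies come next. Between the two sides the calculation finds a -24.9 kcal/mol reaction energy. The way back meets a reverse barrier of 103.6 kcal/mol above the product. In the forward direction the computed energies give a barrier above the separate reactants that comes to 78.7 kcal/mol. For this height, the blind forecast of 80.0 kcal/mol for the barrier came out 1.3 kcal/mol too high, which counts as a hit.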